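Start with the groups at the reacting atoms, as you can read them off the drawing: `C[Si](C)(C)C/[C:1]([CH:7]=[CH2:3])=[CH:9]/[CH:5]=[C:2]=O>>C[Si](C)(C)C[C:1]1=[CH:7][CH2:3][C:2](=O)[CH:5]=[CH:9]1`. The step drawn here, read from left to right, is a six-electron ring closure of a dienylketene to a cyclohexa-2,4-dienone. What do you find on the left? You have an open chain with a different group at each end. At one end, C2 is the central carbon of a ketene: it carries the oxygen by a double bond, is doubly bonded to C5 and bears no hydrogen. At the other end, C3 is a methylene end, doubly bonded to C7. Between them, C1 carries the trimethylsilylmethyl group and is doubly bonded to C9. C5, C9 and C7 each bear one hydrogen. And on the right? The product is a ketone with a ring of six carbons. Which bond is new? C2-C3 forms, joining the ketene carbon to the methylene end. Which bonds are gone? No bond breaks between any two atoms. What happens to the others? C2-C5 drops to a single bond, C9-C1 drops to a single bond, and C7-C3 drops to a single bond. C5-C9 rises to a double bond, and C1-C7 rises to a double bond. C2 is now the carbonyl carbon, flanked by C3 and C5. By reaction energy is meant the difference between the reactant and the product, each at its lowest located minimum; all energies are electronic energies in the gas phase; one set of geometries, optimised at B3LYP-D3(BJ)/def2-SVP, serves both levels. For this step the calculation gives a reaction energy of -25.0 kcal/mol at M06-2X/def2-TZVP and of -27.6 kcal/mol at ωB97M-V/def2-TZVP, a shift of -2.6 kcal/mol. Within the class, over 127 counted steps, shifts run from -3.1 kcal/mol to -1.8 kcal/mol in eight cases of ten, with a median of -2.3 kcal/mol; among those counted, this step lies inside that span. For a further step of this class, take 2.3 kcal/mol off its reaction energy at M06-2X/def2-TZVP to estimate the one at ωB97M-V/def2-TZVP; 0.8 kcal/mol is the margin, that span's farthest reach from its median; the margin is on the shift between the two levels alone, not on how accurate either level is. Applied to this step, the rule turns -25.0 kcal/mol into -27.3 kcal/mol (less 2.3 kcal/mol), against -27.6 kcal/mol at ωB97M-V/def2-TZVP, a gap of 0.3 kcal/mol, inside the margin.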